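Take a good look at what sits around the reacting atoms in this drawing: `C[C:5](C)([C:9](=[O:4])[O-:3])[C:7](c1ccccc1Cl)=[O:1]>>C[C:5](C)=[C:7](c1ccccc1Cl)[O-:1].[C:9](=[O:4])=[O:3]`. Start at C5. It carries two methyl groups and no hydrogen, and its other two neighbours are the carbons that matter here. One is C9, the carbon of a carboxylate group, which bears O3 and O4. The other is C7, the carbon of a ketone, which bears O1 and a chlorophenyl ring with the chlorine ortho to C7. The formal negative charge stands on O3.

Now read the right-hand side the same way. You find two species there. One is `C[C:5](C)=[C:7]([O-:1])c1ccccc1Cl`, in which C5 and C7 are joined by a double bond and the formal negative charge stands on O1. The other is `[O:4]=[C:9]=[O:3]`, which holds C9, O3 and O4. The methyl groups stay on C5 and the chlorophenyl ring stays on C7.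

The step drawn here, read from left to right, is a loss of carbon dioxide from a beta-keto carboxylate.

Compare the two sides and you can list the changes as drawn. C9-C5 breaks. C5-C7 rises to a double bond, C7-O1 drops to a single bond, and O3-C9 rises to a double bond. C9-O4 is drawn double on both sides.

You need two conventions for what comes next. Unless something else is named, an energy here is an electronic energy at B3LYP-D3(BJ)/ma-def2-SVP (with p functions on hydrogen) in a conductor-like polarizable continuum model of water and a barrier is counted from the minimum at the reactant end of the path; the geometries were optimised in that medium too. For the bonds, by bond order is meant the Wiberg bond order in the IAO basis, by charge the IAO charge.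

Now walk with me from the reactant end of the path towards the product end. The path has a single stage. Keep your eye on C9-C5, the bond that breaks.

How long is C9-C5 partway along? 25% of the way along the stretch of the path in which the bonds change, the electronic energy at B3LYP-D3(BJ)/ma-def2-SVP (with p functions on hydrogen) in a conductor-like polarizable continuum model of water lies 9.0 kcal/mol above the minimum at the reactant end of the path; C9-C5 measures 1.94 Å (bond order 0.60).

Where does C9-C5 reach the middle of its change? C9-C5 reaches half of its change at 45% of the stretch of the path in which the bonds change.

Where does the transition state lie? The transition state lies at 81% of that stretch.

And how long is C9-C5 at that place? 81% of the way along the stretch of the path in which the bonds change, the electronic energy at B3LYP-D3(BJ)/ma-def2-SVP (with p functions on hydrogen) in a conductor-like polarizable continuum model of water lies 18.5 kcal/mol above the minimum at the reactant end of the path; C9-C5 measures 2.57 Å (bond order 0.12). The calculation finds a reaction energy that comes to 17.4 kcal/mol between the minima at the two ends of the path, in electronic energy at B3LYP-D3(BJ)/ma-def2-SVP (with p functions on hydrogen) in a conductor-like polarizable continuum model of water.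

How high is the barrier? The step has a barrier that comes to 18.5 kcal/mol above the minimum at the reactant end of the path, in electronic energy at B3LYP-D3(BJ)/ma-def2-SVP (with p functions on hydrogen) in a conductor-like polarizable continuum model of water. Right beside it stands a barrier that comes to 20.4 kcal/mol above the minimum at the reactant end of the path, in electronic energy at ωB97M-V/def2-TZVP//B3LYP-D3(BJ)/ma-def2-SVP (with p functions on hydrogen) in a conductor-like polarizable continuum model of water.

Is the transition state early or late, then? Early or late is judged here by the bond order: the breaking bond has come 87% of its way at the transition state (early under 40%, late over 60%), which makes it late; the place on the way, in per cent of the stretch, is a second measure.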